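Start with what sits around the reacting atoms. Partner A is `[CH2-:3][N+:1]#[C:6]c1ccc([N+](=O)[O-])cc1`, which bears N1, C3 and C6, and partner B is `[CH:5]#[C:8]C(F)(F)F`, which bears C5 and C8. In partner A, C6 carries the nitrophenyl ring and is drawn with a triple bond to N1, which bears the positive formal charge; C3 is a bare methylene end with the negative formal charge. In partner B, C8 carries the trifluoromethyl group and C5 bears only a hydrogen. The whole change is `O=[N+]([O-])c1ccc([C:6]#[N+:1][CH2-:3])cc1.FC(F)(F)[C:8]#[CH:5]>>O=[N+]([O-])c1ccc([C:6]2=[N:1][CH2:3][C:8](C(F)(F)F)=[CH:5]2)cc1`.

The product is a five-membered ring. To close it, C6-C5 forms and C3-C8 forms. As drawn, C6-N1 drops to a double bond, and C5-C8 drops to a double bond. This pairing puts the trifluoromethyl carbon next to the methylene end and the unsubstituted alkyne carbon next to the aryl-bearing carbon.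

Three questions are open. How close have the two pairs of carbons come at the saddle point? Has one new bond come further than the other? Which partner hands electrons to which?

On the distances, in the optimised structure C3-C8 at the transition state, 2.56 Å, is longer than C6-C5, 2.46 Å. For comparison, the finished ring has a C6-C5 distance of 1.48 Å at the product end of the path and a C3-C8 distance of 1.50 Å.

Distances alone do not tell how much bonding is there. A word on terms: by bond order is meant the Wiberg bond order in the IAO basis, by charge the IAO charge, at B3LYP-D3(BJ)/def2-SVP. On that measure, the bond order of C6-C5 at the transition state, 0.19, and that of C3-C8, 0.16, are about the same. The calculation's verdict is that at the transition state, C6-C5 and C3-C8 are about equally far along. Averaged, the two forming bonds have made 16% of their change in bond order on average at the transition state, and this is an early transition state. The old multiple bonds can be checked at the same point, where the computed structure has a C6-N1 bond order of 2.07 at the transition state and a C5-C8 bond order of 2.65.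

Now the direction of electron flow. The frontier orbitals give a starting answer: the gap from the HOMO of partner B to the LUMO of partner A at B3LYP-D3(BJ)/def2-SVP, 6.2 eV, is larger than the gap from the HOMO of partner A to the LUMO of partner B at B3LYP-D3(BJ)/def2-SVP, 5.6 eV. The charges of the two fragments can be read directly, and partner A has given up 0.14 e of charge at the transition state.

How high is the climb, then? For the energies, unless something else is named, an energy here is an electronic energy with zero-point energy at PBE0-D3(BJ)/def2-TZVP on geometries from B3LYP-D3(BJ)/def2-SVP in the gas phase, and a barrier is counted from the complex of the two partners. The calculation finds a barrier of 4.1 kcal/mol in electronic energy with zero-point energy above the complex of the two partners at PBE0-D3(BJ)/def2-TZVP//B3LYP-D3(BJ)/def2-SVP in the gas phase. Where does the step end? Ring closure comes with a reaction energy of -97.8 kcal/mol in electronic energy with zero-point energy between the minima at the two ends of the path at PBE0-D3(BJ)/def2-TZVP//B3LYP-D3(BJ)/def2-SVP in the gas phase.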